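`C[C:3]1=[CH:5][CH2:9][N:8]=[N:7][C@H:2]1C`

On the ring of this reactant a methyl group sits on C2 and a second methyl group on C3, while C5 bears one hydrogen and C9 bears two. The reaction as drawn is `C[C:3]1=[CH:5][CH2:9][N:8]=[N:7][C@H:2]1C>>C/[C:3]([CH:5]=[CH2:9])=[CH:2]/C.[N:8]#[N:7]`. The step drawn here, read from left to right, is a retro-Diels-Alder loss of dinitrogen from a 3,6-dihydropyridazine to a diene.

The reactant `C[C:3]1=[CH:5][CH2:9][N:8]=[N:7][C@H:2]1C` is a ring of six atoms, four carbons and two nitrogens. N7 and N8 stand side by side, joined by a double bond. Neither carries a hydrogen or a group, and each has one ring carbon as its other neighbour: N7 is bonded to C2, and N8 to C9. C2 is the one stereocentre of the molecule as drawn, with its hydrogen, its methyl group, N7 and C3 around it. C3 carries no hydrogen and is doubly bonded to C5. The ring's one carbon-carbon double bond thus lies across from the nitrogen-nitrogen double bond, with C2 on one side and the methylene carbon C9 on the other.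

Two bonds break in this step, C9-N8 and C2-N7, and both nitrogens leave the ring as one molecule of dinitrogen, `[N:8]#[N:7]`. N7-N8 rises to a triple bond. Among the carbons, C9-C5 rises to a double bond, C3-C2 rises to a double bond, and C5-C3 drops to a single bond. The diene `[CH2:9]=[CH:5]/[C:3](C)=[CH:2]\C` is an open chain whose two new double bonds are joined through C5-C3. C9 is now a terminal methylene group, and C2 is no longer a stereocentre; as drawn, its methyl group stands on the same side of C3-C2 as C5.

The geometries come from B3LYP-D3(BJ)/def2-SVP; the barriers, electronic energies in the gas phase, count from the reactant at its lowest located minimum. This step's barrier reads 13.8 kcal/mol at B3LYP-D3(BJ)/def2-SVP and 12.1 kcal/mol at B3LYP-D3(BJ)/def2-TZVP, a move by -1.7 kcal/mol. Eight of ten of the 326 steps of its class computed alike show a move between -2.0 kcal/mol and -1.2 kcal/mol, with a median of -1.7 kcal/mol: this step lies inside that span. A next step of this class computed alike: its barrier at B3LYP-D3(BJ)/def2-SVP plus the class's median, give or take 0.5 kcal/mol, is what to expect at B3LYP-D3(BJ)/def2-TZVP: it held in eight of ten or more of these steps. Tried on this step: 12.1 kcal/mol expected, 12.1 kcal/mol found at B3LYP-D3(BJ)/def2-TZVP: off by 0.0 kcal/mol, inside the allowance.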